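The step `F[B-:3](F)([CH2:5][CH:6]=[CH2:8])[N+:1](C1OCCO1)=[CH2:2]>>F[B:3](F)[N:1](C1OCCO1)[CH2:2][CH2:8][CH:6]=[CH2:5]` puts two fluorines on B3, and the same atom holds the allyl chain through C5 and the nitrogen N1. Besides B3, N1 carries a doubly bonded methylene end, C2, and a saturated five-membered ring of two oxygens and three carbons, attached through the ring carbon that stands between the two oxygens. As drawn, B3 bears the negative formal charge and N1 the positive one.

The step drawn here, read from left to right, is a transfer of the allyl group from boron to the imine carbon within the adduct of an allylborane with an imine, over a ring of six, giving an aminoborane.

Which bonds change? At the terminal alkene carbon of the chain, the new C8-C2 bond forms, and C5-B3 breaks. C6-C5 rises to a double bond, C8-C6 drops to a single bond, and N1-C2 drops to a single bond.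

What is new in the product? N1 now holds a four-carbon chain through C2, with the double bond between C6 and C5 at its end. B3 bears its two fluorines and N1 alone, and neither B3 nor N1 carries a formal charge.

Geometries from B3LYP-D3(BJ)/def2-SVP; on them electronic energies in the gas phase, barriers from the reactant at its lowest located minimum. The transition state computed for this step is a boat.

The barrier of this step: 13.2 kcal/mol at M06-2X/def2-TZVP; 13.9 kcal/mol at ωB97M-V/def2-TZVP; the move, +0.7 kcal/mol.

The median move among 192 steps of its class computed alike is +0.9 kcal/mol; eight of ten of those steps lie between +0.5 kcal/mol and +1.2 kcal/mol: this step lies inside that span.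

The class's median added to the barrier at M06-2X/def2-TZVP estimates the barrier at ωB97M-V/def2-TZVP for a next step computed alike, 0.4 kcal/mol being the allowance: for eight of ten or more of the counted steps the allowance was enough.

The bare distance between this step's two barriers is 0.7 kcal/mol; with the median added the sum reads 14.1 kcal/mol and misses by 0.2 kcal/mol: within the allowance.

This step is itself among the 192 steps counted.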